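The reaction `C/[CH:1]=[CH:3]/[CH:4]=[CH2:9].O=[N+]([O-])/[CH:8]=[CH:7]/C(F)(F)F>>C[C@@H:1]1[CH:3]=[CH:4][CH2:9][C@@H:7](C(F)(F)F)[C@@H:8]1[N+](=O)[O-]` has to make two carbon-carbon bonds: C9-C7 forms between the methylene end of the diene and the alkene carbon that bears the trifluoromethyl group, and C1-C8 forms between the diene carbon that bears the methyl group and the alkene carbon that bears the nitro group. No bond is broken entirely. Instead, C3-C1, C9-C4 and C7-C8, each drawn double in the reactants, each drops to a single bond, and C4-C3 rises to a double bond. The first reactant is an open-chain diene, a row of four carbons with the methyl group as its only substituent, and the atom at its other end carries two hydrogens. The second reactant is an alkene with one group on each of its two carbons, drawn trans to each other. The path in question is the endo one, with the nitro group as the reference group. The product has a new ring of six carbon atoms holding one double bond. In that ring, C9 is a methylene carbon, and C1, C7 and C8 are stereocentres, each with one hydrogen and its group.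

The numbers of 39 reactions of our own computing, each, as drawn, a Diels-Alder reaction, stand together on a card (a summary in numbers, counted over reactions of one class) of this reaction's class; all of them pair a 1-substituted open-chain diene with an (E)-1,2-disubstituted alkene; where a reaction has more than one path, the card counts the one that puts the dienophile's carbonyl, cyano or nitro group on its double bond endo (under the diene, towards its two inner carbons) and places the carbon that bears it 1,2 to the diene's substituted carbon on the new ring. Electronic energies throughout, at ωB97M-V/def2-TZVP//B3LYP-D3(BJ)/def2-SVP in the gas phase; barriers are measured from the separated molecules. The barriers on the card centre on a median of 18.4 kcal/mol and, for eight of ten, stay between 15.1 kcal/mol and 24.7 kcal/mol. The card's test on itself: each member is left out in turn and given the median of the others; the mean absolute error is 3.1 kcal/mol, and 51% of the estimates lie within two kcal/mol. This reaction's own estimate, made without it, is 18.4 kcal/mol. Calculated, this reaction's barrier is 9.9 kcal/mol. The range of eight in ten of the card's barriers has this one under its lower end. The estimate is 8.5 kcal/mol too high; this miss is larger than the card's mean error, 3.1 kcal/mol. The two forming bonds go by length on the card: the shorter of each reaction with the shorter ones, the longer with the longer; at the saddle point, the shorter forming bond (C9-C7 here) measures 1.99 Å to 2.17 Å in eight of ten of the card's reactions, 2.07 Å by the card's estimate and 2.17 Å in the calculation; the longer forming bond (C1-C8 here) measures 2.30 Å to 2.57 Å in eight of ten of the card's reactions, 2.46 Å by the card's estimate and 2.46 Å in the calculation.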